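We begin with the ring in which the bonds change, and to find it we put the whole step on the board: `CC/[CH:3]=[N:7]\O.C[CH:9]=O>>CC[CH2:3][N:7](O)[C:9](C)=O`. At the saddle point the reacting atoms form a ring of four atoms: C3, H9, C9 and N7.

Let us read the two partners. In `CC/[CH:3]=[N:7]\O`, C3 carries an ethyl group and one hydrogen of its own and is double-bonded to N7, and N7 carries the hydroxyl group. In `C[CH:9]=O`, C9 carries a methyl group, the carbonyl oxygen and H9.

Now we walk round the ring. C9-H9 breaks. C3-H9 forms. N7-C9 forms. C3-N7 drops to a single bond. All of this belongs to the same step, and the drawing ends at `CC[CH2:3][N:7](O)[C:9](C)=O`, where N7 carries the hydroxyl group and the acetyl group, and C3 carries the ethyl group and two hydrogens.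

The saddle point and the minima on both sides are optimised at B3LYP-D3(BJ)/def2-SVP. Every other level we name is a single point on those geometries, so the structures stay as they are on the board while the level changes.

That leaves us with three questions. What does the dispersion term do to the barrier? What does going to M06-2X/def2-TZVP do to it? And what does going to ωB97M-V/def2-TZVP do?

We fix the convention now: unless something else is named, an energy here is an electronic energy at B3LYP-D3(BJ)/def2-SVP in the gas phase, and a barrier is counted from the separated molecules.

We take the shifts ahead of the barriers, starting with the dispersion term. At B3LYP-D3(BJ)/def2-SVP, in electronic energy, the D3(BJ) dispersion term lowers the barrier, counted from the separated molecules, by 5.2 kcal/mol. We write the second shift underneath. Set against B3LYP-D3(BJ)/def2-SVP, M06-2X/def2-TZVP//B3LYP-D3(BJ)/def2-SVP raises the barrier, counted from the separated molecules, by 1.9 kcal/mol, both in electronic energy in the gas phase. The third goes on the line below. Set against B3LYP-D3(BJ)/def2-SVP, ωB97M-V/def2-TZVP//B3LYP-D3(BJ)/def2-SVP raises the barrier, counted from the separated molecules, by 2.6 kcal/mol, both in electronic energy in the gas phase.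

Now we write out the barriers themselves, in the same order. The calculation starts us off with a barrier in electronic energy above the separated molecules at B3LYP-D3(BJ)/def2-SVP in the gas phase that comes to 47.6 kcal/mol. Removing the dispersion term leaves us with a barrier in electronic energy above the separated molecules at B3LYP/def2-SVP//B3LYP-D3(BJ)/def2-SVP in the gas phase that comes to 52.8 kcal/mol. On the next line we have a barrier in electronic energy above the separated molecules at M06-2X/def2-TZVP//B3LYP-D3(BJ)/def2-SVP in the gas phase that comes to 49.5 kcal/mol. The final line of our column carries a barrier in electronic energy above the separated molecules at ωB97M-V/def2-TZVP//B3LYP-D3(BJ)/def2-SVP in the gas phase that comes to 50.1 kcal/mol.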